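`Clc1ccccc1-c1cccc[n:4]1.C[C:5](=[O:2])[O:7][OH:3]`

Which bonds have to be made and broken here, among N4-O3, H3-O2, O3-H3 and O3-O7? You read them from the step as drawn: `Clc1ccccc1-c1cccc[n:4]1.C[C:5](=[O:2])[O:7][OH:3]>>Clc1ccccc1-c1cccc[n+:4]1[O-:3].C[C:5]([OH:2])=[O:7]`. The step drawn here, read from left to right, is an oxidation of a pyridine at nitrogen to its N-oxide by a peracid.

On the left you have two molecules. One is a pyridine with nitrogen N4 in its six-membered ring; the ring carbon beside N4 carries a phenyl ring, and that phenyl ring has a chlorine ortho to the link. The other is peracetic acid: its carbonyl carbon C5 has O2 as the doubly bonded oxygen, and the peroxide chain runs from C5 through O7 and O3 to H3.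

What do you find on the right? Again two molecules: the N-oxide of that pyridine, and acetic acid. Which bonds are new? N4-O3 forms, and H3-O2 forms, so O3 now stands on the ring nitrogen and H3 on the former carbonyl oxygen. Which bonds are gone? O3-O7 breaks and O3-H3 breaks, which leaves O3 bound to N4 alone. And what happens at C5? O7-C5 rises to a double bond and C5-O2 drops to a single bond, so the carbonyl oxygen of acetic acid is O7 and its hydroxyl oxygen is O2. What about formal charges? In the N-oxide, N4 bears a plus charge and O3 a minus charge, while acetic acid is neutral.

Throughout this class two molecules become two others; each reaction energy is the difference between the separate, relaxed molecules of the two sides: what the product side has, less what the reactant side has; everything here is at B3LYP-D3(BJ)/def2-SVP in the gas phase, the geometries and harmonic frequencies too. The correction of this step is +0.5 kcal/mol: its reaction energy is -24.5 kcal/mol in electronic energy and -24.0 kcal/mol with zero-point energy. Zero-point energy is what vibrations hold even at absolute zero: the correction is the product side's zero-point energy less the reactant side's. Leaving the class aside and counting all 2,071 computed steps in which two molecules become two others, none larger than 23 non-hydrogen atoms, +1.2 kcal/mol is the median correction, and from -0.2 kcal/mol to +1.8 kcal/mol lie four in five; for a step whose class is not counted, that gives: electronic reaction energy plus 1.2 kcal/mol, margin 1.4 kcal/mol. A step run backwards has the opposite correction, though, so that estimate holds only for steps like those counted. Set apart as this class, 58 counted steps show a median correction of +0.6 kcal/mol, with +0.5 kcal/mol to +0.7 kcal/mol for four in five; the step told here stands at the lower end of that range. On a further step of the class the estimate of the reaction energy with zero-point energy is its electronic reaction energy plus 0.6 kcal/mol, give or take 0.1 kcal/mol, that range's farthest reach from its median; a margin here is on the correction alone, not on the reaction energy's own accuracy. On this step the coarser rule gives -23.3 kcal/mol against -24.0 kcal/mol computed: 0.7 kcal/mol apart, inside the coarser rule's margin of 1.4 kcal/mol. By the class's rule the estimate is -24.5 kcal/mol plus 0.6 kcal/mol, or -23.9 kcal/mol: a gap of 0.1 kcal/mol to the computed -24.0 kcal/mol, inside that rule's margin of 0.1 kcal/mol; here the class's rule comes nearer.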